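The reactant `CC[C@@:3]1(C2CCC2)[CH2:2][C:8](=O)[O:1]1` is a four-membered lactone, and its ring carbon C3 bears an ethyl group and a cyclobutyl group besides its bonds to the ring oxygen O1 and the ring methylene C2. C2 carries two hydrogens and links C3 to the carbonyl carbon C8, which bears the exocyclic carbonyl oxygen and closes the ring through O1. C3 thus has four different neighbours and is a stereocentre as drawn. The reaction as drawn is `CC[C@@:3]1(C2CCC2)[CH2:2][C:8](=O)[O:1]1>>CC[C:3](C1CCC1)=[O:1].O=[C:8]=[CH2:2]`. Reading the two sides against each other, the ring opens at two opposite sides. C2-C3 breaks, and O1-C8 breaks. These two bonds share no atom, so the ring parts into two pairs of atoms: C3 stays bonded to O1, and C2 stays bonded to C8. No bond forms between atoms that were unbonded, and one molecule becomes two. C3-O1 rises to a double bond, and C3, with its ethyl and cyclobutyl groups, ends up as the carbonyl carbon of the ketone `CC[C:3](=[O:1])C1CCC1`. C2-C8 rises to a double bond, and the second product is ketene `[CH2:2]=[C:8]=O`, in which C8 carries two double bonds, one to C2 and one to the oxygen it held from the start. C3 then has three neighbours, so the stereocentre is lost. The cyclobutyl ring and the ethyl group are spectators: no bond in them changes. How high is the barrier to this cleavage? No structure was relaxed in a solvent: each number there rests on single points at the gas-phase geometries and is set against the gas phase; energies are electronic, at B3LYP-D3(BJ)/def2-SVP, the barrier counted from the minimum at the reactant end of the path; 0.5 kcal/mol or less counts as about the same. For the opening of the lactone, the calculation gives a barrier of 50.4 kcal/mol in the gas phase. Acetonitrile raises the barrier by 0.3 kcal/mol in the conductor-like model and raises it by 0.6 kcal/mol in SMD: the first counts as about the same as in the gas phase. Toluene raises the barrier by 0.2 kcal/mol in the conductor-like model and raises it by 0.5 kcal/mol in SMD: both count as about the same as in the gas phase. In the conductor-like model the barrier comes out about the same in acetonitrile and in toluene: 0.1 kcal/mol apart. The charges are IAO charges. The labelled atoms are the ring atoms C2, C3, C8 and O1 as drawn; C2-C3 and O1-C8 break, and C2-C8 and C3-O1 rise to double bonds. At the transition state the labelled atoms bear 0.23 e more charge, signs aside, than at the reactant end of the path. Of every 100 steps computed alike whose labelled atoms bear over 0.10 e more charge, signs aside, at the transition state, acetonitrile in the conductor-like model lowers the barrier in 71, leaves it about the same in 20 and raises it in 9: this step is one of the 20 with about the same barrier; in SMD acetonitrile raises this step's barrier.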